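In the reaction `C1CC[C:9]2(C1)[O:6][O:5][O:7][CH2:1]2>>[O:7]=[CH2:1].C1CC[C:9](=[O+:6][O-:5])C1`, C9 carries two methylene groups of a cyclopentane ring and bears no hydrogen, while C1 is a methylene carbon with two hydrogens.

As drawn, from left to right, this step is a cycloreversion of a primary ozonide to a carbonyl oxide and a carbonyl compound.

On the left stands one molecule, `C1CC[C:9]2(C1)[CH2:1][O:7][O:5][O:6]2`, a spiro compound. C9 is shared by the carbocycle and a second five-membered ring, made up of C9, O6, O5, O7 and C1, with its three oxygens in an unbroken chain. On the right stand two molecules. `[CH2:1]=[O:7]` is formaldehyde, built from C1 and O7. `[O-:5][O+:6]=[C:9]1CCCC1` is the carbonyl oxide of cyclopentanone, with a formal positive charge on O6 and a formal negative charge on the end oxygen O5. C9-C1 breaks, and O5-O7 breaks. No new bond joins two atoms that were apart on the left. C9-O6 rises to a double bond, and O7-C1 rises to a double bond.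

One set of geometries, optimised at B3LYP-D3(BJ)/def2-SVP, serves both levels; by reaction energy is meant the difference between the separate, relaxed molecules of the two sides; all energies are electronic energies in the gas phase. The reaction energy of this step is -0.4 kcal/mol at B3LYP-D3(BJ)/def2-SVP, 2.1 kcal/mol at ωB97M-V/def2-TZVP: a shift of +2.5 kcal/mol; so the reaction energy changes sign with the level. For this class (31 counted steps), the median shift is +3.5 kcal/mol, with eight of ten between +2.5 kcal/mol and +4.1 kcal/mol; this step is among those counted and lies at the lower end of that span. On a further step of the class, the reaction energy at ωB97M-V/def2-TZVP is estimated as the one at B3LYP-D3(BJ)/def2-SVP plus 3.5 kcal/mol, give or take 1.0 kcal/mol, as far as that span reaches from the median; what the margin covers is the shift's spread among the counted steps, not the error of either level. Worked on this step, -0.4 kcal/mol plus 3.5 kcal/mol makes 3.1 kcal/mol; at ωB97M-V/def2-TZVP the calculation gives 2.1 kcal/mol; the difference, 1.0 kcal/mol, is inside the margin.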